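A: We start at the reactant end of the path, with the reaction as drawn: `FC(F)C1(C(F)F)CC[C:9](=[O+:5][O-:2])[CH2:7]C1>>FC(F)C1(C(F)F)CC[C:9]([O:5][OH:2])=[CH:7]C1`.

B: Read me the left side.

A: A six-membered ring with two difluoromethyl groups on one ring carbon. Another ring carbon, C9, carries O5 by a double bond. O5 has the positive formal charge and is bonded to O2, the end oxygen, which has the negative formal charge. C7 is the ring methylene next to C9, and H7 is one of its two hydrogens.

B: Now the right side.

A: The former H7 is bonded to O2, and C7 keeps one hydrogen. C7 and C9 share a double bond. O5 is joined to C9 and to O2 by single bonds, and neither oxygen has a formal charge. The two difluoromethyl groups stay on their carbon, and O5 and O2 stay bonded to each other.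

B: Name the bonds that change.

A: H7-O2 forms and H7-C7 breaks. C7-C9 rises to a double bond, and C9-O5 drops to a single bond.

B: The atoms between the old and the new partner of H7 are C9 and O5. The chain runs C7, C9, O5, O2. Give the step its name.

A: The step drawn here, read from left to right, is a 1,4-shift of a hydrogen from the syn alkyl group of a carbonyl oxide to its end oxygen.

B: Then we follow H7 along the path. State the terms.

A: Energies are given in electronic energy at B3LYP-D3(BJ)/def2-SVP in the gas phase and a barrier is counted from the minimum at the reactant end of the path, unless something else is named. Further, the charges are IAO charges and the bond orders are of Wiberg's kind, in the IAO basis. The path has a single stage.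

B: Watch H7, the atom that stands in both H7-C7 and H7-O2.

A: 2% into the stretch of the path in which the bonds change, the electronic energy at B3LYP-D3(BJ)/def2-SVP in the gas phase stands at 4.5 kcal/mol above the minimum at the reactant end of the path; H7-O2 is 1.98 Å long (bond order 0.06), H7-C7 is 1.11 Å long (0.86).

B: Where does the transition state lie?

A: The transition state is reached at 39% of the stretch of the path in which the bonds change.

B: How high does it stand?

A: The calculation finds a 13.9 kcal/mol barrier above the minimum at the reactant end of the path, in electronic energy at B3LYP-D3(BJ)/def2-SVP in the gas phase. Right beside it stands a 13.7 kcal/mol barrier above the minimum at the reactant end of the path, in electronic energy at ωB97M-V/def2-TZVP//B3LYP-D3(BJ)/def2-SVP in the gas phase.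

B: Now look at H7-O2 and H7-C7 at that point.

A: 39% into the stretch of the path in which the bonds change, the electronic energy at B3LYP-D3(BJ)/def2-SVP in the gas phase stands at 13.9 kcal/mol above the minimum at the reactant end of the path; H7-O2 is 1.40 Å long (bond order 0.35), H7-C7 is 1.32 Å long (0.52). The path goes on beyond the point at 39% of that stretch: the energy there is still 34.9 kcal/mol above the minimum at the product end of the path. The step has a reaction energy that comes to -21.0 kcal/mol between the minima at the two ends of the path, in electronic energy at B3LYP-D3(BJ)/def2-SVP in the gas phase.

B: Is the transition state early, central or late?

A: Early or late is judged here by the bond orders: on average the two forming and breaking bonds have come 41% of their way at the transition state (early under 40%, late over 60%), which makes it central; the place on the way, in per cent of the stretch, is a second measure.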